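The forecaster could see the drawn structures, the list of bonds that change, the level of theory and the medium; it saw no energy, no length and no bond order from the calculation. The reactant is `C[C:8](N)([O:2][CH2:7][CH3:9])[NH2:4]`. Its carbon C8 carries a methyl group, two amino groups and the ethoxy oxygen O2, and the ethoxy chain runs from O2 through the methylene carbon C7 to the methyl carbon C9. The products are `[H]/[N:4]=[C:8](/C)N`, `[CH2:7]=[O:2]` and `[CH4:9]`. To reach them, the hydrogen H4 must leave N4 and arrive on C9. In the drawn structures N4-H4 breaks, C8-O2 breaks, C7-C9 breaks and C9-H4 forms. C8-N4 rises to a double bond and C7-O2 rises to a double bond. The reacting atoms H4, N4, C8, O2, C7 and C9 form a ring of six atoms at the transition state.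

The forecaster reasoned that the nitrogen lone pairs would push electron density toward C8 and weaken the bond to oxygen. It reasoned that three single bonds would have to be given up at once against only one new single bond and two new pi bonds. The delivery of hydrogen to an unactivated methyl carbon was expected to be the worst part of the motion. The forecaster thought that the amino groups would ease the release of H4 and that the products would be thermodynamically comfortable. From this balance a barrier that is high but not prohibitive was expected. For the geometry, the forecaster argued that C8-O2 should be stretched beyond a single bond and should run ahead of the rest. The hydrogen transfer was expected to lag a little, with N4-H4 lengthened. With one part ahead and another behind, the forecaster judged that the bonds would stand about midway and that the transition state would be central.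

The geometry comes before the energy. The optimised reactant has C8-O2 measuring 1.46 Å at the reactant end of the path, and the saddle point has C8-O2 measuring 2.32 Å at the transition state. For this distance, the forecast of 2.00 Å for C8-O2 was 0.32 Å too short. The bond from nitrogen to hydrogen starts with N4-H4 measuring 1.02 Å at the reactant end of the path and appears at the saddle point with N4-H4 measuring 1.13 Å at the transition state. The forecast of 1.35 Å for N4-H4 was 0.22 Å too long. The two remaining breaking and forming distances of the ring complete the geometry: the calculation finds C7-C9 measuring 2.27 Å and C9-H4 measuring 1.59 Å. The structure is a true saddle point with a single imaginary frequency of 531i cm-1. As to what moves in that mode, of the stretching of the four forming and breaking bonds in the imaginary mode, C9-H4 makes up 49%, and of the stretching of the four forming and breaking bonds in the imaginary mode, C8-O2 makes up 4%.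

The height of the saddle point is the next question. By convention, what follows is electronic energy at ωB97M-V/def2-TZVP on geometries from B3LYP-D3(BJ)/def2-SVP in the gas phase wherever nothing else is named, with each barrier counted from the minimum at the reactant end of the path. The climb from `CCOC(C)(N)N` comes out as a 67.0 kcal/mol barrier in electronic energy above the minimum at the reactant end of the path at ωB97M-V/def2-TZVP//B3LYP-D3(BJ)/def2-SVP in the gas phase. On the energy, the blind forecast of 57.0 kcal/mol for the barrier in electronic energy above the minimum at the reactant end of the path at ωB97M-V/def2-TZVP//B3LYP-D3(BJ)/def2-SVP in the gas phase was 10.0 kcal/mol too low. The fragmentation ends with a 15.3 kcal/mol reaction energy in electronic energy between the minima at the two ends of the path at ωB97M-V/def2-TZVP//B3LYP-D3(BJ)/def2-SVP in the gas phase.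

What remains is how far each bond has come at the saddle point. For this, the bond orders are of Wiberg's kind, in the IAO basis and the charges are IAO charges, at B3LYP-D3(BJ)/def2-SVP. Among the breaking bonds, C8-O2 has made 89% of its change in bond order at the transition state, and C7-C9 has made 62% of its change in bond order. For the two bonds to the migrating hydrogen, N4-H4 has made 32% of its change in bond order, and C9-H4 has made 26% of its change in bond order. In sequence, along the path C8-O2 changes before C7-C9, and along the path N4-H4 and C9-H4 change together. The spread is gathered in one figure: on average the four forming and breaking bonds stand at 52% of their change in bond order at the transition state. Regarding the place of the saddle point on the path, the blind forecast that the transition state would be central holds: the transition state is central.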